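Let us start from what stands on the board: `C[N:8]1[CH:1]=[C:6](C2CCCC2)[C:5](=O)[C:4]1=[O:7]>>C/[N:8]=[CH:1]/[C:6](C1CCCC1)=[C:5]=O.[C-:4]#[O+:7]`. The forecaster pictured C4 leaving as one fragment while the remaining four ring atoms would relax into a conjugated chain. As drawn, from left to right, this step is a loss of carbon monoxide from a pyrrole-2,3-dione to an imidoylketene.

Let us read the drawing slowly before we go on. The ring has five atoms, and we walk round it from N8 through C1, C6, C5 and C4 back to N8. N8 carries a methyl group, C6 carries a cyclopentyl group, C5 carries one carbonyl oxygen, and C4 carries O7. C4 sits between N8 and C5, and both of its ring bonds are marked: N8-C4 breaks and C4-C5 breaks. On the product side we see C4 and O7 leave as carbon monoxide. The other oxygen stays on C5, now the ketene carbon of the chain. N8-C1 rises to a double bond, C6-C1 drops to a single bond, C5-C6 rises to a double bond, and C4-O7 rises to a triple bond.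

What would somebody with only these structures say about the two breaking bonds? The forecaster reasoned that a link between two carbonyl carbons should be inherently weak. It expected C4-C5 to be far along toward broken at the saddle point. The forecaster thought of N8-C4 as an amide-type bond with partial double-bond character from the nitrogen lone pair. That bond should resist stretching, and the forecaster expected it to be only modestly elongated at the saddle point. A saddle point of that kind would have one bond mostly gone and the other only beginning to stretch, and the forecaster judged that central. For the barrier the forecaster argued that a strong amide bond would have to be broken. It reasoned that conjugation would only modestly stabilise the product, and it inferred a figure for the climb on those two counts.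

Now to the calculation, and to the bond from the ring nitrogen. We begin with an N8-C4 distance of 1.39 Å at the reactant end of the path and arrive at an N8-C4 distance of 2.11 Å at the transition state. The forecast of 1.62 Å for N8-C4 was 0.49 Å too short.

For the bond to C5 we write down a C4-C5 distance of 1.57 Å at the reactant end of the path and then a C4-C5 distance of 2.21 Å at the transition state. The forecast of 2.10 Å for C4-C5 was 0.11 Å too short, which counts as a hit.

Next we need a scale for the bonds: bond orders are Wiberg bond orders in the IAO basis and charges are IAO charges, at B3LYP-D3(BJ)/def2-SVP. The bond order of N8-C4 at the transition state, 0.30, and that of C4-C5, 0.28, are about the same. N8-C4 stands at 76% of its change in bond order at the transition state, and C4-C5 stands at 68% of its change in bond order. On average the two breaking bonds stand at 72% of their change in bond order. Around the ring the saddle point has N8-C1 with a bond order of 1.73, C5-C6 with a bond order of 1.48 and C6-C1 with a bond order of 1.17. The leaving fragment carries C4-O7 with a bond order of 2.34.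

For the charges we set a charge of 0.37 e on C4 at the reactant end of the path beside a charge of 0.20 e on C4 at the transition state. At the neighbouring carbon we set a charge of 0.30 e on C5 at the reactant end of the path beside a charge of 0.42 e on C5 at the transition state.

What does the whole path look like? The path has a single stage. The calculation assigns a synchronicity of 0.95 at the transition state. The blind forecast that the transition state would be central does not hold: the saddle point is late.

Now the energies. Unless something else is named, barriers are counted from the minimum at the reactant end of the path and given in electronic energy, in the gas phase, at ωB97M-V/def2-TZVP//B3LYP-D3(BJ)/def2-SVP. Across the whole step we write down a reaction energy that comes to 29.3 kcal/mol in electronic energy between the minima at the two ends of the path at ωB97M-V/def2-TZVP//B3LYP-D3(BJ)/def2-SVP in the gas phase. For the climb itself the calculation reports a barrier that comes to 45.2 kcal/mol in electronic energy above the minimum at the reactant end of the path at ωB97M-V/def2-TZVP//B3LYP-D3(BJ)/def2-SVP in the gas phase. The blind forecast of 36.0 kcal/mol for the barrier in electronic energy above the minimum at the reactant end of the path at ωB97M-V/def2-TZVP//B3LYP-D3(BJ)/def2-SVP in the gas phase was 9.2 kcal/mol too low.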